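Note to self: read the drawing before anything else. The step as drawn: `C[C:4]#[N+:2][N-:7]/[CH:9]=[N:8]/c1ccc(Cl)cc1>>C[c:4]1[n:2][n:7][cH:9][n:8]1-c1ccc(Cl)cc1`.

On the left, C4 carries a methyl group and sits in a triple bond to N2. N2 bears the formal positive charge, and its neighbour N7 bears the formal negative charge. N7 is joined to C9, a carbon with one hydrogen, and C9 is double-bonded to N8. N8 carries the para-chlorophenyl group, a six-membered ring with chlorine opposite the nitrogen. That makes an open chain of five atoms, C4, N2, N7, C9 and N8, with the methyl group at one end and the aryl group at the other. On the right the same five atoms form a five-membered ring, with methyl still on C4 and aryl still on N8. The formal charges are gone there, and left and right are isomers.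

The step drawn here, read from left to right, is a ring closure of an N-imidoyl nitrile imine to a 4H-1,2,4-triazole.

The bond drawn as new is C4-N8, and it closes the ring. Written with localised bonds, the ring on the right has double bonds at C4-N2 and N7-C9. C4-N2 drops to a double bond, N7-C9 rises to a double bond, and C9-N8 drops to a single bond, in the same step.

Two conventions for the rest of these notes. Unless something else is named, barriers are counted from the minimum at the reactant end of the path and given in electronic energy, in the gas phase, at B3LYP-D3(BJ)/def2-SVP. By bond order is meant the Wiberg bond order in the IAO basis, by charge the IAO charge.

Now the path itself. The path runs in one stage. Where does the transition state lie? The transition state is reached at 15% of the stretch of the path in which the bonds change. How high is it? The calculation gives a barrier of 6.2 kcal/mol at B3LYP-D3(BJ)/def2-SVP in the gas phase, in electronic energy, above the minimum at the reactant end of the path. Beside it stands a barrier of 4.8 kcal/mol at ωB97M-V/def2-TZVP//B3LYP-D3(BJ)/def2-SVP in the gas phase, in electronic energy, above the minimum at the reactant end of the path.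

The atoms to look at now are C4 and N8: 15% into the stretch of the path in which the bonds change, the electronic energy at B3LYP-D3(BJ)/def2-SVP in the gas phase stands at 6.2 kcal/mol above the minimum at the reactant end of the path; C4-N8 is 2.45 Å long (bond order 0.19). How far has the forming bond come at the transition state? Early or late is judged here by the bond order: the forming bond has come 11% of its way at the transition state (early under 40%, late over 60%), which makes it early; the place on the way, in per cent of the stretch, is a second measure. And where on the stretch does C4-N8 reach the midpoint of its change? C4-N8 has made half of its change by 56% of the stretch of the path in which the bonds change.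

Then back to C4 and N8, the new ring bond: 98% into the stretch of the path in which the bonds change, the electronic energy at B3LYP-D3(BJ)/def2-SVP in the gas phase stands at 29.8 kcal/mol below the minimum at the reactant end of the path; C4-N8 is 1.49 Å long (bond order 1.10).

The path goes on beyond the point at 98% of that stretch: the energy there is still 18.4 kcal/mol above the minimum at the product end of the path. The calculation finds a reaction energy of -48.2 kcal/mol at B3LYP-D3(BJ)/def2-SVP in the gas phase, in electronic energy, between the minima at the two ends of the path. B3LYP-D3(BJ)/def2-SVP puts this step's reaction energy too high: on the same geometries ωB97M-V/def2-TZVP gives -56.0 kcal/mol.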